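`N(Cc1ccc(F)cc1)C(c1[n:1][c:5]([C@@:3]2(C)[N:9]([C:8]([CH3:4])=[O:7])[CH2:6]CC2)[nH:2]c(=O)c1O)=O`

I start with the rings. A pyrrolidine ring and a pyrimidinone ring are joined by one single bond, C3-C5. C3 also carries a methyl group. The pyrimidinone ring bears a carbonyl, a hydroxy group and an amide chain ending in a fluorophenyl ring. N9 carries an acetyl group through C8.

`N(Cc1ccc(F)cc1)C(c1[n:1][c:5]([C@@:3]2(C)[N:9]([C:8]([CH3:4])=[O:7])[CH2:6]CC2)[nH:2]c(=O)c1O)=O`

My axis is C8-N9. What happens here is a rotation about the bond from carbon to nitrogen in a tertiary amide. The side of O7 is held by C3 before the turn and by C6 after the turn. The neural network potential OrbMol v2 produced the energies and geometries.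

The forecast saw the kind of step, the drawing and a short note on the start, and no number. The forecaster took the main cost to be the lost overlap between the nitrogen lone pair and the carbonyl, about what a plain acetyl pyrrolidine pays in the gas phase. The start looked doubly favoured, with small O7 facing crowded C3, methyl C4 facing the open ring methylene C6, and O7 accepting a hydrogen bond from the acidic lactam proton H2. At the end, C4 was pictured pressing against C3 and its substituents with that hydrogen bond gone, which put the end clearly uphill. At the saddle the forecaster judged the hydrogen bond mostly lost, which lifted the barrier, while twisting released some strain and offset part of that rise. The lost conjugation and a pyramidal nitrogen were taken to stretch C8-N9 to a near single-bond length.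

Now the calculation. Values are gas-phase electronic energy, counted from the starting form. I find a saddle point 18.1 kcal/mol above the start. A single initial conformer underlies the barrier. For the barrier the forecast was 20.0 kcal/mol, 1.9 kcal/mol too high. The step ends 4.5 kcal/mol above its start. The guess for end minus start, 7.0 kcal/mol, proved 2.5 kcal/mol too high. I also read off a return barrier of 13.6 kcal/mol. Only one of the two ways over the top was computed.

I look at the axis first. At the transition state C8-N9 reads 1.45 Å; it is 1.35 Å before the turn and 1.37 Å after the turn. The guess of 1.45 Å for the axis at the transition state met the computed value. The angle sum at N9 moves from 360° through about 325° at the saddle to 359°. C8-O7 is 1.20 Å at the saddle, against 1.23 Å before the turn and 1.22 Å after the turn. C8-C4 is 1.51 Å before the turn, 1.50 Å at the transition state and 1.51 Å after the turn.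

Then I follow the turn itself. The torsion angle O7-C8-N9-C6 is about -175° before the turn, 61° at the saddle point and about 0° after the turn. The torsion O7-C8-N9-C3 is about 10° before the turn, -55° in the transition structure and about -170° after the turn. At the saddle point both groups on N9 lean toward O7, one on each face of the carbonyl plane.

Last, I check the pyrimidinone ring. The distance H2···O7 is 1.8 Å before the turn, 4.4 Å in the transition structure and 3.6 Å after the turn. Before the turn the dihedral angle N9-C3-C5-N1 is about -120°, at the saddle point -154°, after the turn about 155°. A turn about C3-C5 comes with the motion. OrbMol v2 approximates ωB97M-V in def2-TZVPD.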